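The opening thought on seeing these structures goes to the two hydrogens that must move: `CCC[CH2:4][OH:5].c1csc([CH:8]=[O:3])c1>>CCC[CH:4]=[O:5].c1csc([CH2:8][OH:3])c1`. As drawn, from left to right, this step is an uncatalysed transfer of two hydrogens from an alcohol to a carbonyl group. Partner A is `CCC[CH2:4][OH:5]`, which bears H5, C4, O5 and H4, and partner B is `[O:3]=[CH:8]c1cccs1`, which bears O3 and C8. In partner A, C4 bears H4 and O5 bears H5. In partner B, C8 stands on the thiophene ring and belongs to the carbonyl group with O3. As drawn, H4 goes over to C8 and H5 goes over to O3. H4-C8 and H5-O3 form, while H4-C4 and O5-H5 break. C8-O3 drops to a single bond and C4-O5 rises to a double bond.

The forecaster reasoned that the two hydrogens should cross in one coupled motion. It reasoned that O5 would gain the electron density to push H4 off C4 as a hydride. The forecaster argued that O3 taking the proton would make C8 electrophilic enough to accept that hydride. The forecaster reasoned that nothing would polarize the partners beyond their own groups, and that this should show in the barrier. The propyl chain on C4 should help expel the hydride only slightly. The forecaster expected the thiophene ring to add to the cost because conjugation with the carbonyl group would be partly lost at C8. For the geometry, the forecaster reasoned that a hydride moving between carbons would leave H4-C4 stretched past its normal length. A proton passing between two oxygens should be more compact, with O5-H5 moderately stretched. The forecaster concluded that a nearly balanced energy change and symmetric coupling should place the transition state centrally between reactant and product.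

The calculation takes over from here. What follows is electronic energy at ωB97M-V/def2-TZVP on geometries from B3LYP-D3(BJ)/def2-SVP in the gas phase, with each barrier counted from the separated molecules, wherever nothing else is named. The two ends of the step lie apart by a 2.3 kcal/mol reaction energy at ωB97M-V/def2-TZVP//B3LYP-D3(BJ)/def2-SVP in the gas phase, in electronic energy, between the separate, relaxed molecules of the two sides. One figure for the climb is a barrier of 20.6 kcal/mol at B3LYP-D3(BJ)/def2-SVP in the gas phase, in electronic energy, above the separated molecules. The second figure is a barrier of 28.9 kcal/mol at ωB97M-V/def2-TZVP//B3LYP-D3(BJ)/def2-SVP in the gas phase, in electronic energy, above the separated molecules. The blind forecast of 40.0 kcal/mol for the barrier in electronic energy above the separated molecules at ωB97M-V/def2-TZVP//B3LYP-D3(BJ)/def2-SVP in the gas phase lies 11.1 kcal/mol over the calculated value.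

What does each molecule pay to reach the saddle point? The electronic distortion energy of partner A at B3LYP-D3(BJ)/def2-SVP in the gas phase, 51.8 kcal/mol, is larger than that of partner B, 15.7 kcal/mol. The pair in contact answers with an electronic interaction energy of -46.8 kcal/mol between the two distorted partners at the transition state at B3LYP-D3(BJ)/def2-SVP in the gas phase. Between the frontier orbitals of the two molecules, the gap from the HOMO of partner B to the LUMO of partner A at B3LYP-D3(BJ)/def2-SVP, 8.4 eV, is larger than the gap from the HOMO of partner A to the LUMO of partner B at B3LYP-D3(BJ)/def2-SVP, 5.2 eV.

Now the geometry, starting on the carbon side. The path opens with an H4-C4 distance of 1.11 Å at the reactant end of the path. The saddle point has an H4-C4 distance of 1.35 Å at the transition state. The forecast of 1.40 Å for H4-C4 is 0.05 Å longer than the calculated value and counts as a hit. On the oxygen side, the path opens with an O5-H5 distance of 0.97 Å at the reactant end of the path. Next comes an O5-H5 distance of 1.21 Å at the transition state. The forecast of 1.20 Å for O5-H5 is 0.01 Å shorter than the calculated value and counts as a hit. On partner B, the saddle point shows an H4-C8 distance of 1.36 Å and an H5-O3 distance of 1.17 Å.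

How far have the bonds come at that point? The bond orders are of Wiberg's kind, in the IAO basis and the charges are IAO charges, at B3LYP-D3(BJ)/def2-SVP. Charge has moved between the molecules: partner A has given up 0.21 e of charge at the transition state, and partner B has taken up 0.21 e of charge at the transition state. Of the new bonds, the bond order of H4-C8 at the transition state, 0.46, and that of H5-O3, 0.46, are about the same. The bond order of H4-C4 at the transition state, 0.46, and that of O5-H5, 0.42, are about the same. The carbon-oxygen pair shows C4-O5 with a bond order of 1.32 at the transition state and C8-O3 with a bond order of 1.28. Hydrogen by hydrogen, at the transition state, H4-C4 and H4-C8 are about equally far along, and at the transition state, H5-O3 and O5-H5 are about equally far along. Across the step, the four forming and breaking bonds have made 53% of their change in bond order on average at the transition state. The blind forecast that the transition state would be central holds: this is a central transition state.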